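Student's question: How do these two molecules join into one ring, and how high is the barrier on the way?

The bonds to make are marked in `C[N+:5](=[CH2:3])[N-:6]C(=O)c1ccccc1.FC(F)(F)[C:7]#[CH:8]>>C[N:5]1[CH2:3][C:7](C(F)(F)F)=[CH:8][N:6]1C(=O)c1ccccc1`: C3-C7 and N6-C8. Nothing has to break outright, but C3-N5 drops to a single bond and C7-C8 drops from a triple to a double bond.

Take the left-hand molecule first. C3 is a methylene end, doubly bonded to N5. N5 carries the positive charge, a methyl group and a bond to N6. N6 carries the negative charge and the benzoyl group. The new bonds go to the two ends of this chain of three atoms, C3 and N6.

Now the alkyne. C7 carries the trifluoromethyl group and C8 carries the hydrogen, so the drawing joins the methylene end to the substituted carbon and N6 to the terminal carbon. Walk round the drawn product: N5, C3, C7, C8, N6, and the existing bond from N6 back to N5 closes the loop. The ring in the drawn product has five atoms. N5 keeps its methyl group, N6 keeps its benzoyl group, and neither nitrogen is drawn with a charge any more.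

The step drawn here, read from left to right, is a 1,3-dipolar cycloaddition of an azomethine imine to an alkyne.

To follow this along the path, we need two conventions. For the energies, the level is B3LYP-D3(BJ)/def2-SVP in the gas phase and the energies are given in electronic energy, unless something else is named; a barrier is counted from the complex of the two partners. For the bonds, the bond orders are of Wiberg's kind, in the IAO basis.

Three things are open now: where the transition state lies, how high it stands, and how far the forming bonds have come there.

Where on the path does the transition state lie? The transition state comes at 35% of the stretch of the path in which the bonds change.

How high is that climb? The calculation finds a 6.8 kcal/mol barrier in electronic energy above the complex of the two partners at B3LYP-D3(BJ)/def2-SVP in the gas phase, and beside it stands an 8.9 kcal/mol barrier in electronic energy above the complex of the two partners at ωB97M-V/def2-TZVP//B3LYP-D3(BJ)/def2-SVP in the gas phase.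

And how far have C3-C7 and N6-C8 come at that point, judged by their bond orders? The two forming bonds have made 23% of their change in bond order at the transition state, on average: by that measure (under 40% early, over 60% late) it is early; where it lies on the way, in per cent of the stretch, is another measure.

The path has a single stage.

Keep your eye on C3-C7 and N6-C8 as we go along the path: 50% into the stretch of the path in which the bonds change, the electronic energy at B3LYP-D3(BJ)/def2-SVP in the gas phase stands at 4.0 kcal/mol above the complex of the two partners; C3-C7 is 2.07 Å long (bond order 0.48), N6-C8 is 2.11 Å long (0.44).

Stay with C3-C7 and N6-C8 at the next point: 98% into that stretch the energy stands at -42.4 kcal/mol; C3-C7 is 1.55 Å long (bond order 0.96), N6-C8 is 1.51 Å long (1.03).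

At 98% of that stretch the path is not yet at its end: the energy there lies 20.1 kcal/mol above the minimum at the product end of the path. The calculation gives a -62.5 kcal/mol reaction energy in electronic energy between the minima at the two ends of the path at B3LYP-D3(BJ)/def2-SVP in the gas phase.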